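`CC(=O)/[CH:9]=[N+:4](/C)[O-:7].C1CC1[C:2]#[CH:5]>>CC(=O)[C@@H:9]1[N:4](C)[O:7][C:2](C2CC2)=[CH:5]1`

`C=C/[CH:9]=[N+:4](/C)[O-:7].C1CC1[C:2]#[CH:5]>>C=C[C@H:9]1[N:4](C)[O:7][C:2](C2CC2)=[CH:5]1`

The two reactions shown share their class: either one, taken from left to right as drawn, is a 1,3-dipolar cycloaddition of a nitrone to an alkyne.

One group separates the two drawings: the acetyl member has an acetyl group on C9, and the vinyl member has a vinyl group there. The left-hand side of each reaction holds two separate molecules. One is the nitrone, in which C9 is double-bonded to N4, N4 carries a methyl group and a positive charge, and O7 on N4 carries a negative charge. The other, the same molecule in both members, is an alkyne with its triple bond between C2 and C5, a cyclopropyl ring on C2 and a hydrogen on C5. The right-hand side of each reaction holds one molecule, with a ring of five atoms: C9, N4, O7, C2 and C5. It has two bonds that the left-hand side lacks: C9-C5 forms and O7-C2 forms. One of the two bonds between C9 and N4 is gone, so C9-N4 drops to a single bond. One of the three bonds between C5 and C2 is gone as well, which leaves a double bond there. The drawn charges on N4 and O7 are gone too. On both sides, the changed group sits directly on C9, an atom whose bonds change.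

The reaction energies compared are electronic ones, for the gas phase; at neither level is a structure relaxed again: reactants and products stand as optimised at B3LYP-D3(BJ)/def2-SVP; which member has the lower, that is the more negative, reaction energy is said only for differences above 1.0 kcal/mol; for both members the reaction energy is taken between the separate, relaxed molecules of the two sides, right-hand side less left-hand side.

For the reaction energy at B3LYP/def2-SVP the calculation returns -40.6 kcal/mol for the acetyl member and -35.9 kcal/mol for the vinyl member; the difference comes to 4.7 kcal/mol, and the lower value belongs to the acetyl member.

At B3LYP-D3(BJ)/def2-SVP the acetyl member shows a reaction energy of -47.7 kcal/mol, the vinyl member one of -42.8 kcal/mol; the two differ by 4.9 kcal/mol, with the acetyl member the lower.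

Subtracting the acetyl member's reaction energy from the vinyl member's gives the energy of a formal exchange: the vinyl member's reaction forwards, the acetyl member's backwards.

As the level changes, the acetyl member's reaction energy shifts by -7.1 kcal/mol, the vinyl member's by -6.9 kcal/mol; with its sign, the difference is +4.7 kcal/mol before and +4.9 kcal/mol after the change, 0.2 kcal/mol apart.

In this class, where 482 pairs of 461 reactions are counted, signs aside, the median is 6.6 kcal/mol for a reaction energy's shift and 0.6 kcal/mol for a difference's change, and 1.2 kcal/mol bounds the change in eight pairs out of ten; a lower member is named at B3LYP/def2-SVP in 345 pairs; at B3LYP-D3(BJ)/def2-SVP that member stays lower in 291, gives way in 1, and the call is too close in 53; the pairs counted for the class include this pair.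

Given a further pair from this class, the difference at B3LYP/def2-SVP serves as the estimate at B3LYP-D3(BJ)/def2-SVP, to within 1.2 kcal/mol eight times out of ten; in 291 of the 345 ranked pairs the lower member stays the same; a difference changes by 0.6 kcal/mol in the median, a reaction energy on its own shifts by 6.6 kcal/mol: at least twice as much; whether either level is right in itself, these counts do not say.

In this pair the difference changes by 0.2 kcal/mol, within the rule's 1.2 kcal/mol; and the acetyl member keeps the lower reaction energy from B3LYP/def2-SVP to B3LYP-D3(BJ)/def2-SVP.

How often such an estimate holds was counted on some computed cases of the class; for further cases it may hold less often.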